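My first line is the forecaster's thought: the two molecules should differ sharply at their ends. I write the step down: `C[C:3](C)=[C:9]=O.C[C:4]#[C:7]C(F)F>>C[C:3]1(C)[C:9](=O)[C:4](C)=[C:7]1C(F)F`. As drawn, from left to right, this step is a [2+2] cycloaddition of a ketene with an alkyne to a cyclobutenone. Partner A is `C[C:3](C)=[C:9]=O`, which bears C3 and C9, and partner B is `C[C:4]#[C:7]C(F)F`, which bears C4 and C7.

I read the drawing before anything else. C3 carries two methyl groups and is double-bonded to C9. C9 carries the oxygen. C4 carries a methyl group and is triple-bonded to C7. C7 carries the difluoromethyl group. Two bonds form, C3-C7 and C9-C4. C3-C9 drops to a single bond. The triple bond between C4 and C7 becomes a double bond in the product. The product ring has four carbons. That much is fixed. I have my questions now: how high the barrier is, how long each forming bond is at the transition state, and what the transition state looks like.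

I follow the forecaster's reasoning on each. The forecaster reasoned that C9 would be the electrophilic site, since the oxygen would pull density away from it. The triple bond should attack C9 first. So C9-C4 should be far advanced at the transition state, and C3-C7 should trail well behind. The forecaster expected C9-C4 to have the length of a bond largely made. It expected C3-C7 to stay long, given a secondary role for that bond. Next the forecaster argued that the substituents would all work against an easy reaction. The two methyl groups on C3 should push density into the ketene and dampen the electrophilic character of C9. The difluoromethyl group on C7 should make the triple bond a poorer nucleophile toward C9. The forecaster concluded that these effects would fix a definite height for the barrier above the complex. The forecaster pictured one bond substantially formed and the other only beginning. It concluded that the transition state would be central.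

Now I stop reasoning from the drawing and turn to the calculation. The level is ωB97M-V/def2-TZVP//B3LYP-D3(BJ)/def2-SVP in the gas phase and the energies are given in electronic energy, unless something else is named; a barrier is counted from the complex of the two partners. What stands at the top of the path? The saddle point has a single imaginary frequency of 273i cm-1. Now the height. Keeping the structures of the saddle point and of the minima on both sides as B3LYP-D3(BJ)/def2-SVP gave them, the barrier in electronic energy above the complex of the two partners in the gas phase is 29.6 kcal/mol at B3LYP-D3(BJ)/def2-SVP, 30.5 kcal/mol at B3LYP/6-31G(d), 27.9 kcal/mol at B3LYP-D3(BJ)/6-31G(d), 32.5 kcal/mol at ωB97X-D/6-311+G(d,p) and 33.8 kcal/mol at ωB97M-V/def2-TZVP. The blind forecast of 30.0 kcal/mol for the barrier in electronic energy above the complex of the two partners at ωB97M-V/def2-TZVP//B3LYP-D3(BJ)/def2-SVP in the gas phase lies 3.8 kcal/mol under the calculated value.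

The whole step, end to end, carries a -41.9 kcal/mol reaction energy in electronic energy between the minima at the two ends of the path at ωB97M-V/def2-TZVP//B3LYP-D3(BJ)/def2-SVP in the gas phase. What does a surrounding medium do to that climb? Going from the gas phase to the SMD (solvation model based on density) continuum model of acetonitrile at B3LYP-D3(BJ)/def2-SVP, in electronic energy, lowers the barrier, counted from the complex of the two partners, by 2.5 kcal/mol. Going from the gas phase to the SMD (solvation model based on density) continuum model of toluene at B3LYP-D3(BJ)/def2-SVP, in electronic energy, lowers the barrier, counted from the complex of the two partners, by 1.3 kcal/mol.

I look at the frontier orbitals. In one pairing I find the HOMO of partner A at -5.9 eV at B3LYP-D3(BJ)/def2-SVP and the LUMO of partner B at 0.2 eV at B3LYP-D3(BJ)/def2-SVP. In the other I find the HOMO of partner B at -7.8 eV at B3LYP-D3(BJ)/def2-SVP and the LUMO of partner A at -0.8 eV at B3LYP-D3(BJ)/def2-SVP. The gap from the HOMO of partner B to the LUMO of partner A at B3LYP-D3(BJ)/def2-SVP, 7.0 eV, is larger than the gap from the HOMO of partner A to the LUMO of partner B at B3LYP-D3(BJ)/def2-SVP, 6.2 eV.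

Which way does charge move? By bond order is meant the Wiberg bond order in the IAO basis, by charge the IAO charge, at B3LYP-D3(BJ)/def2-SVP. Partner A has taken up 0.17 e of charge at the transition state.

I take C9-C4 next. The optimised structure has C9-C4 at 1.72 Å at the transition state. The forecast of 1.92 Å for C9-C4 is 0.20 Å longer than the calculated value.

I turn to C3-C7 then. On this bond the calculation finds C3-C7 at 2.72 Å. The forecast of 2.55 Å for C3-C7 is 0.17 Å shorter than the calculated value. For scale, the finished ring has C9-C4 at 1.50 Å at the product end of the path and C3-C7 at 1.54 Å.

How far has each forming bond come? The calculation puts them at a bond order of 0.57 for C9-C4 at the transition state and a bond order of 0.18 for C3-C7. The two bonds of the partners stand at a bond order of 1.41 for C3-C9 and a bond order of 2.19 for C4-C7. C9-C4 has made 56% of its change in bond order, and C3-C7 has made 19% of its change in bond order. The two forming bonds have made 38% of their change in bond order on average. The blind forecast that the transition state would be central does not hold: the transition state is early.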